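How close must the cyclohexyl radical come to the methylene carbon of the substrate at the transition state, and how high is the barrier there?

The reaction as drawn is `c1cc(ccc1)-c1noc(n1)[C:5]([C@@]1(O)C(=O)N(CC)c2ccccc21)=[CH2:1].C1CCCC[CH:4]1>>O=C1[C@@]([C:5](c2nc(-c3ccccc3)no2)[CH2:1][CH:4]2CCCCC2)(O)c2c(N1CC)cccc2`.

The step is an addition of a carbon radical at the methylene carbon of a vinyl arene.

One new bond is needed: C1-C4 forms between the methylene carbon C1 and the radical carbon C4 of the six-membered ring. No bond breaks as drawn. C1-C5 is a double bond in the substrate and becomes single in the product, where the unpaired electron is drawn on C5. C1 carries two hydrogens. C5 carries two groups: a five-membered ring with one oxygen and two nitrogens, itself bearing a phenyl group, and the ring carbon that holds the hydroxyl group of the lactam, which is fused to a benzene ring and has an ethyl group on nitrogen.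

Two questions concern the geometry. How far apart are C1 and C4 at the transition state? And does the length of C1-C5 there lie nearer to its value in the substrate or to its value in the product?

The optimised transition state has C1-C4 at 2.37 Å in the transition state, and the product has a C1-C4 distance of 1.54 Å at the path's product end. For C1-C5 the computation yields C1-C5 of length 1.33 Å at the path's reactant end, a C1-C5 distance of 1.35 Å at the transition state and a C1-C5 distance of 1.49 Å at the path's end.

What does this geometry cost, and how does the energy of the product side compare? For these energies, gas-phase electronic energy is meant, measured from the complex of the two partners. The neural network potential OrbMol v2 gave energies and geometries. The addition of C4 to C1 has a barrier that comes to 5.4 kcal/mol. For the whole step the calculation arrives at a reaction energy of -31.3 kcal/mol from the first minimum to the last. A single conformer and arrangement of the partners was followed, and a lower one may exist. The potential was fitted to ωB97M-V/def2-TZVPD.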